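In `[BH3-:8][NH3+:5].C1C[C:9](=[O:6])C1>>[BH2:8][NH2:5].C1C[CH:9]([OH:6])C1`, the bonds to be made are H5-O6 and H8-C9, and the bonds to be broken are H5-N5 and B8-H8. The step drawn here, read from left to right, is a transfer of two hydrogens from an amine borane to a carbonyl group. The amine borane is ammonia borane, `[BH3-:8][NH3+:5]`, and the carbonyl partner is cyclobutanone, `[O:6]=[C:9]1CCC1`; each of the two molecules is neutral overall. In the amine borane, B8 and N5 are joined by a single bond, with a formal negative charge on B8 and a formal positive charge on N5. Each of these two atoms bears three hydrogens: H8 is one of the three on B8, and H5 is one of the three on N5. The ketone is a four-membered ring of carbon atoms, and O6 is doubly bonded to the ring atom C9. C9 bears no hydrogen; its two remaining bonds run to methylene carbons of the ring, and a third methylene carbon links those two. The two hydrogens pass to the two ends of the carbonyl group: H8 passes from B8 to C9, and H5 passes from N5 to O6. C9-O6 drops to a single bond. The carbon-carbon bonds of the ring stay as drawn, and the two further hydrogens on B8 and the two on N5 stay in place. The new molecules are aminoborane, `[BH2:8][NH2:5]`, in which B8 and N5 each bear two hydrogens and no formal charge, and cyclobutanol, `[OH:6][CH:9]1CCC1`, in which C9 now bears the former H8 and O6 has become a hydroxyl group through H5-O6. On geometries from B3LYP-D3(BJ)/def2-SVP throughout: electronic energies in the gas phase, with barriers from the complex of the two partners. Counted from the separated molecules this step's barrier at B3LYP-D3(BJ)/def2-SVP is 1.6 kcal/mol: the two first bind to a complex 13.0 kcal/mol below them, and it is from that complex that the climb to the saddle point starts; so the barriers here count from it. Keep basis-set superposition in mind: with a double-zeta basis, partners that sit close use each other's basis functions, so the complex and the saddle point both come out a few kcal/mol too low relative to the separated molecules. 14.6 kcal/mol at B3LYP-D3(BJ)/def2-SVP, 15.3 kcal/mol at B3LYP-D3(BJ)/def2-TZVP: this step's barrier moves by +0.7 kcal/mol between the two. The 155 steps of its class computed alike show +1.4 kcal/mol in the median for that change, eight of ten between +0.7 kcal/mol and +1.9 kcal/mol: this step lies at the lower edge of that span. The barrier at B3LYP-D3(BJ)/def2-SVP with the class's median added came within 0.7 kcal/mol of the barrier at B3LYP-D3(BJ)/def2-TZVP in eight of ten or more of these steps: allow for as much on a next step of the class. For this step too the sum came within the allowance: 16.0 kcal/mol, 0.7 kcal/mol from its barrier at B3LYP-D3(BJ)/def2-TZVP; without the median added the miss is 0.7 kcal/mol; this step is itself among the 155 steps counted.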